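Five atoms make the ring in which the bonds change, and I read them off the reaction as drawn: `O=[N+]([O-])c1ccc([C:7]#[N+:8][O-:1])cc1.C[C:3](F)=[CH2:6]>>C[C@:3]1(F)[O:1][N:8]=[C:7](c2ccc([N+](=O)[O-])cc2)[CH2:6]1`. The ring runs C7, N8, O1, C3, C6. As drawn, from left to right, this step is a 1,3-dipolar cycloaddition of a nitrile oxide to an alkene. C7 carries the nitro-substituted benzene ring, and N8 links it to O1. C3 carries fluorine and a methyl group, and C6 is the methylene end. Two bonds form: C7-C6 and O1-C3. C6-C3 drops to a single bond, and C7-N8 drops from a triple to a double bond.

That much I can read. Now the open part. How high is the climb to the saddle point? Which kind of energy do I quote for it? From which starting point do I count? Does the number move when I answer these differently?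

Before any number I fix the convention: unless something else is named, an energy here is an electronic energy at ωB97M-V/def2-TZVP on geometries from B3LYP-D3(BJ)/def2-SVP in the gas phase, and a barrier is counted from the separated molecules. I start with the bare electronic energy. The calculation finds a barrier of 14.0 kcal/mol in electronic energy above the separated molecules at ωB97M-V/def2-TZVP//B3LYP-D3(BJ)/def2-SVP in the gas phase.

Now I go through the kinds of energy, one at a time. Zero-point energy is the vibrational energy that a molecule keeps even at its lowest vibrational level. Going from electronic energy to electronic energy with zero-point energy at B3LYP-D3(BJ)/def2-SVP in the gas phase moves the barrier, counted from the separated molecules, by 0.6 kcal/mol, which counts as about the same. For enthalpy I write down a barrier of 14.3 kcal/mol in enthalpy above the separated molecules at ωB97M-V/def2-TZVP//B3LYP-D3(BJ)/def2-SVP in the gas phase. Free energy is the next kind. The harmonic treatment yields a barrier of 26.7 kcal/mol in free energy (harmonic, 1 atm) above the separated molecules at ωB97M-V/def2-TZVP//B3LYP-D3(BJ)/def2-SVP in the gas phase. Low modes are next on my list. Their treatment after Grimme brings a barrier of 27.3 kcal/mol in free energy (low modes after Grimme, 1 atm) above the separated molecules at ωB97M-V/def2-TZVP//B3LYP-D3(BJ)/def2-SVP in the gas phase.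

Now I change the standard state. The harmonic treatment then yields a barrier of 24.8 kcal/mol in free energy (harmonic, 1 M) above the separated molecules at ωB97M-V/def2-TZVP//B3LYP-D3(BJ)/def2-SVP in the gas phase. With the low modes treated as before, I note a barrier of 25.4 kcal/mol in free energy (low modes after Grimme, 1 M) above the separated molecules at ωB97M-V/def2-TZVP//B3LYP-D3(BJ)/def2-SVP in the gas phase.

Next comes the starting point. Up to here I have counted from the separated molecules. The two partners also form a complex, and I can count from that. In the calculation the saddle point then stands at a barrier of 19.1 kcal/mol in electronic energy above the complex of the two partners at ωB97M-V/def2-TZVP//B3LYP-D3(BJ)/def2-SVP in the gas phase. For free energy I take a barrier of 22.4 kcal/mol in free energy (harmonic, 1 M) above the complex of the two partners at ωB97M-V/def2-TZVP//B3LYP-D3(BJ)/def2-SVP in the gas phase.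

How far apart do the two starting points lie? I check this on the geometry level. Counted from the complex of the two partners the barrier in electronic energy at B3LYP-D3(BJ)/def2-SVP in the gas phase is 7.7 kcal/mol higher than counted from the separated molecules. The depth of the complex is no sharp number here: in a double-zeta basis close partners borrow each other's basis functions, and that lowers both the complex and the transition state by a few kcal/mol against the separated molecules.

Where does the step lead? It ends at `C[C@@]1(F)CC(c2ccc([N+](=O)[O-])cc2)=NO1`. The step has a reaction energy in electronic energy between the minima at the two ends of the path at B3LYP-D3(BJ)/def2-SVP in the gas phase that comes to -43.8 kcal/mol. The step has a reaction energy in electronic energy between the minima at the two ends of the path at ωB97M-V/def2-TZVP//B3LYP-D3(BJ)/def2-SVP in the gas phase that comes to -53.7 kcal/mol.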